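What was there to see before any calculation? The drawing of the step, the bonds that change, the level and the medium, and no number at all. The drawing is `C=C[N:9]=[N+:6]=[N-:3].C[C:8]#[C:1]C(F)F>>C=C[n:9]1[n:6][n:3][c:8](C)[c:1]1C(F)F`. The step drawn here, read from left to right, is a 1,3-dipolar cycloaddition of an azide to an alkyne. Partner A is `C=C[N:9]=[N+:6]=[N-:3]`, which bears N3, N6 and N9, and partner B is `C[C:8]#[C:1]C(F)F`, which bears C1 and C8. N9 carries the vinyl group, C8 carries the methyl group and C1 carries the difluoromethyl group. Two bonds must form, N9-C1 and N3-C8. The product as drawn holds a five-membered ring.

What does that much allow a forecaster to say? The forecaster reasoned that the alkyne would be unactivated apart from its difluoromethyl group, and that the vinyl group on N9 would be only weakly conjugating. The forecaster inferred a figure for the barrier above the complex of the two partners. The forecaster reasoned that the difluoromethyl group would draw electron density from C1 and make it the more electrophilic alkyne carbon, a ranking that is probably mistaken, since such a group usually makes the far carbon, here C8, the more electrophilic one. It reasoned that N9 would be the more nucleophilic end of the azide, so N9-C1 should be the shorter bond. The forecaster expected N3-C8 to be the longer bond, and it reasoned that the methyl group on C8 would add mild donation against early bonding there. The forecaster judged the step strongly exothermic because of the ring it closes, and it expected an early transition state with both forming bonds still long.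

Each of those claims needs a number, and the height of the climb comes up for questioning straight away. The setting, unless another is named: electronic energy with zero-point energy, ωB97M-V/def2-TZVP//B3LYP-D3(BJ)/def2-SVP, the gas phase, with a barrier measured from the complex of the two partners. The calculation gives a 23.7 kcal/mol barrier at ωB97M-V/def2-TZVP//B3LYP-D3(BJ)/def2-SVP in the gas phase, in electronic energy with zero-point energy, above the complex of the two partners. The blind forecast of 24.0 kcal/mol for the barrier in electronic energy with zero-point energy above the complex of the two partners at ωB97M-V/def2-TZVP//B3LYP-D3(BJ)/def2-SVP in the gas phase lies 0.3 kcal/mol over the calculated value and counts as a hit. How much does the whole step release? It comes to a -62.4 kcal/mol reaction energy at ωB97M-V/def2-TZVP//B3LYP-D3(BJ)/def2-SVP in the gas phase, in electronic energy with zero-point energy, between the minima at the two ends of the path.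

How many stages have to be crossed on the way? The path has a single stage, and its saddle point has a single imaginary frequency of 372i cm-1. What moves in that mode? Of the stretching of the two forming bonds in the imaginary mode, N9-C1 makes up 29%, and of the stretching of the two forming bonds in the imaginary mode, N3-C8 makes up 71%.

Where do the atoms stand at the saddle point? The optimised structure has N9-C1 measuring 2.20 Å at the transition state. The forecast of 2.12 Å for N9-C1 is 0.08 Å shorter than the calculated value and counts as a hit. The other forming bond appears with N3-C8 measuring 2.15 Å. The forecast of 2.30 Å for N3-C8 is 0.15 Å longer than the calculated value and counts as a hit. For scale, the path ends with N9-C1 measuring 1.37 Å at the product end of the path and N3-C8 measuring 1.37 Å.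

A length says where two atoms stand. How much bond is there between them? Bond orders are Wiberg bond orders in the IAO basis and charges are IAO charges, at B3LYP-D3(BJ)/def2-SVP. The saddle point carries a bond order of 0.26 for N9-C1 at the transition state and a bond order of 0.30 for N3-C8. And what of N6-N3 and C1-C8, the bonds of the two partners themselves? The same structure has a bond order of 2.12 for N6-N3 and a bond order of 2.45 for C1-C8.

One question remains: where along the path does this structure stand? N9-C1 has covered 22% of the way to its product bond order, and N3-C8 has covered 23% of the way to its product bond order. At the transition state, N3-C8 and N9-C1 are about equally far along, with a synchronicity of 0.97 at the transition state. On average the two forming bonds stand at 22% of their change in bond order at the transition state. On the place of the saddle point along the path: the blind forecast that the transition state would be early holds: the transition state is early.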